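`FC(F)(F)C[C:5](CC(F)(F)F)=[O+:4][O-:7]`

Begin with the bonds that change, C5-O7 and C5-O4, as they stand in `FC(F)(F)C[C:5](CC(F)(F)F)=[O+:4][O-:7]>>FC(F)(F)C[C:5]1(CC(F)(F)F)[O:7][O:4]1`. The step drawn here, read from left to right, is a closure of a carbonyl oxide to a dioxirane. What do you have on the left? You have one open molecule, and its reacting part is a chain of three atoms: C5, O4 and O7. O7 is the end atom of that chain and carries a formal minus charge. O4 is the middle atom, carries a formal plus charge and has a double bond to C5. The molecule as a whole is neutral. What do you have on the right? Again you have one neutral molecule, and its drawing carries no formal charge on any atom. Which bond is new on the product side? C5-O7 forms, and it joins the end oxygen to the carbon. What becomes of the double bond? C5-O4 drops to a single bond. And which bond breaks outright? None does in the drawing. The product holds a three-membered ring of one carbon and two oxygens. Count the bonded neighbours of C5: three on the left, four on the right. What sits at C5, then, beyond the oxygens? You find two identical trifluoroethyl groups there, each joined through its methylene end and each ending in a trifluoromethyl group. The class is one in which one molecule becomes another; for both reaction energies the reactant side's energy is taken off the product side's: a difference between the reactant and the product, each at its lowest located minimum; energies, geometries and harmonic frequencies alike come from B3LYP-D3(BJ)/def2-SVP, gas phase; 298.15 K, every species an ideal gas at 1 atm; the entropy term means minus the temperature times the entropy of the product side less that of the reactant side, so lost entropy shows as a plus. This step's reaction energy: -21.8 kcal/mol in electronic energy, -20.2 kcal/mol in free energy; the correction is +1.6 kcal/mol. By itself the entropy term is +1.2 kcal/mol: no molecule is gained or lost, so almost none of the free motion becomes vibration, or vibration free motion; the rest of the correction, +0.4 kcal/mol, is zero-point energy and thermal enthalpy. Leaving the class aside and counting all 17,607 computed steps in which one molecule becomes another, none larger than 26 non-hydrogen atoms, the corrections have their median at +0.1 kcal/mol; -1.6 kcal/mol to +3.1 kcal/mol holds four in five; for a step whose class is not counted, that gives the rule by the count of molecules: the electronic reaction energy as it stands, margin 3.0 kcal/mol. Among 32 counted steps of this class the median correction is +1.1 kcal/mol; +0.3 kcal/mol to +1.6 kcal/mol holds four in five; the step told here stands at the upper end of that range. On a further step of the class the estimate of the reaction energy in free energy is its electronic reaction energy plus 1.1 kcal/mol, with a margin of 0.8 kcal/mol, that range's farthest reach from its median, which covers at least four in five of the counted steps; it is the correction's spread that the margin measures: how accurate the reaction energy is at this level is another matter; 0.8 kcal/mol on a median correction of 1.1 kcal/mol: more than half: what the class adds for a further step is the direction of the correction more than a number. Worked on this step, the rule by the count of molecules keeps -21.8 kcal/mol; the calculation has -20.2 kcal/mol; the two lie 1.6 kcal/mol apart, inside the count's margin of 3.0 kcal/mol. With the class known, -21.8 kcal/mol plus 1.1 kcal/mol comes to -20.7 kcal/mol, which leaves 0.5 kcal/mol to the computed -20.2 kcal/mol, inside the class's margin of 0.8 kcal/mol; here the class's rule comes nearer.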